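Do the two hydrogens cross from the six-membered ring to the triple bond in one stage, and at what cost? The step as drawn is `C[C:3]1=[CH:4][CH:8]=[C:5](c2ccccn2)[CH2:10][CH2:7]1.Cl[C:6]#[CH:12]>>C[c:3]1[cH:4][cH:8][c:5](-c2ccccn2)[cH:10][cH:7]1.Cl[CH:6]=[CH2:12]`. As drawn, from left to right, this step is a transfer of two hydrogens from a cyclohexadiene to an alkyne, drawn as one step. Partner A is `C[C:3]1=[CH:4][CH:8]=[C:5](c2ccccn2)[CH2:10][CH2:7]1`, which bears H7, C3, C4, C5, C7, C8, C10 and H10, and partner B is `[CH:12]#[C:6]Cl`, which bears C6 and C12.

The answer starts from the drawn structures. Two bonds form, H10-C12 and H7-C6, and two break, H10-C10 and C7-H7. C10 and C7 are neighbours in the ring of partner A, each a methylene carbon. C5, next to C10, bears the pyridine ring, and C3, next to C7, bears the methyl group. On partner B, C6 bears the chlorine and C12 bears a hydrogen. The ring of partner A ends as a benzene ring, and C12-C6 ends as a double bond. Two things are open: how far has each bond come at the saddle point, and do the bonds change as one event?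

Charges are IAO charges and bond orders are Wiberg bond orders in the IAO basis, at B3LYP-D3(BJ)/def2-SVP. The saddle point has H10-C12 at 1.54 Å and H7-C6 at 1.51 Å and H10-C10 at 1.23 Å and C7-H7 at 1.24 Å at the transition state. The two ring bonds start from an H10-C10 distance of 1.10 Å at the reactant end of the path and a C7-H7 distance of 1.11 Å. The two new bonds end at an H10-C12 distance of 1.09 Å at the product end of the path and an H7-C6 distance of 1.09 Å.

How far has each pair come in bond order? The bond order of H10-C10 at the transition state, 0.63, and that of C7-H7, 0.62, are about the same, and the bond order of H10-C12 at the transition state, 0.28, and that of H7-C6, 0.30, are about the same. The four forming and breaking bonds have made 32% of their change in bond order on average at the transition state, with a synchronicity of 0.98 at the transition state. Where does the saddle point lie between the two ends? The transition state is early.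

Do the bonds of each pair move as a unit? Along the path C7-H7 and H10-C10 change together, and along the path H7-C6 and H10-C12 change together. The path runs in one stage.

Which partner gives electrons? Partner A has given up 0.14 e of charge at the transition state, and partner B has taken up 0.14 e of charge at the transition state.

That leaves the cost. Here the level is PBE0-D3(BJ)/def2-TZVP//B3LYP-D3(BJ)/def2-SVP in the gas phase, energies are told in free energy (harmonic, 1 atm) and a barrier is measured from the complex of the two partners, save where something else is named. The calculation places the saddle point at a 25.6 kcal/mol barrier in free energy (harmonic, 1 atm) above the complex of the two partners at PBE0-D3(BJ)/def2-TZVP//B3LYP-D3(BJ)/def2-SVP in the gas phase.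

What does it take, in electronic energy, to bend each partner into shape? The electronic distortion energy of partner A at B3LYP-D3(BJ)/def2-SVP in the gas phase, 21.2 kcal/mol, is larger than that of partner B, 14.9 kcal/mol. The 21.2 kcal/mol of electronic energy to distort partner A, the 14.9 kcal/mol of electronic energy to distort partner B and the electronic interaction energy of -15.8 kcal/mol between them add up to the barrier of 20.3 kcal/mol in electronic energy above the separated molecules at B3LYP-D3(BJ)/def2-SVP in the gas phase.

Where does the step end, in free energy? The path closes with a reaction energy that comes to -55.4 kcal/mol in free energy (harmonic, 1 atm) between the minima at the two ends of the path at PBE0-D3(BJ)/def2-TZVP//B3LYP-D3(BJ)/def2-SVP in the gas phase. For steps of this kind the more reliable ωB97M-V/def2-TZVP puts the barrier above the complex of the two partners about 10 kcal/mol higher than PBE0-D3(BJ)/def2-TZVP does.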